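In `CCO[C:4]1=[CH:2][N:7](C)[C:1](=[O:5])[C:6]1=O>>CCO[C:4](/[CH:2]=[N:7]/C)=[C:6]=O.[C-:1]#[O+:5]`, a methyl group sits on N7, an ethoxy group on C4 and a single hydrogen on C2, while C1 and C6, two neighbouring ring atoms, each carry a carbonyl oxygen, O5 being the one on C1.

As drawn, from left to right, this step is a loss of carbon monoxide from a pyrrole-2,3-dione to an imidoylketene.

What is the molecule on the left? It holds one five-membered ring. N7 is an amide nitrogen with C1 as its carbonyl carbon, and C6 is a ketone carbon set between C1 and C4.

What stands on the right? Two separate molecules, and neither has a ring. The larger is the imidoylketene, open-chain, with C6 as the central carbon of the ketene and N7 as an imine nitrogen. The smaller is carbon monoxide, made of C1 and O5 alone, with a formal negative charge on C1 and a formal positive charge on O5.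

Which bonds are gone? N7-C1 breaks and C1-C6 breaks, and these two cuts free C1 from the ring along with O5. No bond appears between atoms that were apart on the left.

Which of the remaining bonds change in kind? N7-C2 rises to a double bond. C6-C4 rises to a double bond. C4-C2 drops to a single bond. C1-O5 rises to a triple bond.

A single level serves throughout, B3LYP-D3(BJ)/def2-SVP in the gas phase, for geometries and harmonic frequencies too; each reaction energy is the difference between the separate, relaxed molecules of the two sides: what the product side has, less what the reactant side has; in this class one molecule becomes two; free energies are for ideal gases at 298.15 K, each species at 1 atm.

In electronic energy the reaction energy is 45.3 kcal/mol, in free energy 28.9 kcal/mol: this step's correction comes to -16.4 kcal/mol.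

-13.0 kcal/mol is the entropy term by itself: splitting one molecule into two trades vibration for translation and rotation; beside the entropy term stands -3.4 kcal/mol of zero-point energy and thermal enthalpy.

Whatever the class, over 8,144 computed steps in which one molecule becomes two, the largest with 24 non-hydrogen atoms, -15.1 kcal/mol is the median correction, and from -17.1 kcal/mol to -13.3 kcal/mol lie four in five; a step of an unknown class can go by this: take 15.1 kcal/mol off its electronic reaction energy, give or take 2.0 kcal/mol. The margin is too narrow for some kinds of splitting, though, which take off about 18 kcal/mol.

Narrowed to this class (226 counted steps) the median correction is -16.5 kcal/mol and four in five fall between -17.0 kcal/mol and -15.8 kcal/mol; this step's own correction lies inside that range.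

The class's rule gives a further step's reaction energy in free energy as its electronic reaction energy less 16.5 kcal/mol, give or take 0.7 kcal/mol, as far as that range reaches from the median; neither margin says how accurate a reaction energy is at this level: each measures the spread of the correction.

For this step the coarser estimate is 30.2 kcal/mol, the computed value 28.9 kcal/mol: 1.3 kcal/mol away, inside the coarser rule's margin of 2.0 kcal/mol.

The class's rule yields 45.3 kcal/mol less 16.5 kcal/mol, that is 28.8 kcal/mol, and leaves 0.1 kcal/mol to the computed 28.9 kcal/mol: inside the class's margin of 0.7 kcal/mol; on this step the class's rule is the closer of the two. With the geometries unchanged, a better level, ωB97M-V/def2-TZVP, gives this step an electronic reaction energy of +34.4 kcal/mol.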